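`C[C:7](=O)[C:3](=O)/[CH:8]=[CH:9]/N`

Notes to self on a matched pair. Both reactants have the same skeleton: an acetyl group whose carbonyl carbon is C7, bonded to a second carbonyl carbon C3, which carries the alkene carbons C8 and C9. The one thing that varies is the group on C9: an amino group in `CC(=O)C(=O)/C=C/N`, a methyl group in `C/C=C/C(=O)C(C)=O`. The varied group therefore sits directly on an atom that gets a new bond. Written out for the amino member, the step is `C[C:7](=O)[C:3](=O)/[CH:8]=[CH:9]/N>>C[C:7](=O)[CH:9](N)[CH:8]=[C:3]=O`. Reading the drawn structures: C7-C9 forms, C3-C7 breaks, C3-C8 rises to a double bond, and C8-C9 drops to a single bond. The acetyl group is on C3 in the reactant and on C9 in the product, and C3 is the middle carbon of a ketene unit in the product. The four reacting atoms make a four-membered ring at the saddle point.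

What would one say from the structures alone? The forecaster pictured C9 as the nucleophilic end and C7 as the electrophilic end of the new bond, but it was mistaken about C9, which as an enone's β carbon is the alkene's electrophilic end. It reasoned from that picture that positive character should build up on C9 as the alkene electrons go into that bond, a second mistake, since such a flow would leave the positive character on C8. The forecaster argued that the nitrogen lone pair could feed directly into the supposed positive site on C9, whereas the methyl group was thought to give only weak help. It also thought that the amino reactant would be stabilised by conjugation into the two carbonyls, and that the product would give that up. The forecaster judged this ground-state cost to be outweighed, so it expected a clear advantage for the amino member.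

Now the energies, with the conventions noted once: the level is B3LYP-D3/TZVP in the gas phase and the energies are given in electronic energy, unless something else is named; a barrier is counted from the reactant as the data set optimised it on its own. The energies are the RGD1 data set's own, at B3LYP-D3/TZVP; the set assigned each saddle point to its reaction with a trained classifier and reports no path followed from any of them at a DFT level; bond orders and charges are ours, at B3LYP-D3(BJ)/def2-SVP on the data set's geometries. The calculation gives the difference directly: the barrier in electronic energy at B3LYP-D3/TZVP in the gas phase (above the reactant as the data set optimised it on its own) of the amino member lies 8.0 kcal/mol below that of the methyl member. On which member: the blind forecast that the amino member would have the lower barrier holds: the barrier in electronic energy at B3LYP-D3/TZVP in the gas phase (above the reactant as the data set optimised it on its own) for the amino member, 63.7 kcal/mol, is lower than that for the methyl member, 71.7 kcal/mol. On the size of the gap: the blind forecast of 8.0 kcal/mol for the gap by which the amino member would lie below the other, both barriers taken in electronic energy at B3LYP-D3/TZVP in the gas phase (above the reactant as the data set optimised it on its own), came out exactly right, which counts as a hit.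

Next, the product side of each step. The calculation finds that the reaction energy in electronic energy at B3LYP-D3/TZVP in the gas phase (between the molecules of the two sides, each as the data set optimised it on its own) for the methyl member, 4.4 kcal/mol, is lower than that for the amino member, 16.0 kcal/mol.

Then the two saddle points, side by side. The group stands on C9. The bond to ask about next is C7-C9. According to the calculation, C7-C9 at the transition state of the methyl member, 2.29 Å, is longer than that bond at the transition state of the amino member, 2.21 Å. Within the amino member, C3-C7 at the transition state of the amino member, 2.09 Å, is shorter than C7-C9, 2.21 Å. Within the methyl member, C7-C9 at the transition state of the methyl member, 2.29 Å, is longer than C3-C7, 2.11 Å. On position, the calculation says that the transition state is central in both members.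

Charges need their definition: bond orders are Wiberg bond orders in the IAO basis and charges are IAO charges, at B3LYP-D3(BJ)/def2-SVP on the data set's geometries. On the substituted carbon the calculation finds that the charge on C9 at the transition state of the methyl member, -0.05 e, is more negative than that at the transition state of the amino member, 0.06 e. On the acetyl carbon it finds that the charge on C7 at the transition state of the methyl member, 0.27 e, is more positive than that at the transition state of the amino member, 0.23 e. For the rest, the two members are about the same in the C3-C7 distance and the charge on C3, all at the transition state.

Does the C7-C9 distance at the transition state go along with the barrier in this pair?

In this pair the lower barrier in electronic energy at B3LYP-D3/TZVP in the gas phase goes with the shorter C7-C9 distance at the transition state.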